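What sits on the reacting atoms in `C[C:2](=O)[O:1]/[CH:9]=[CH:7]\[CH:5]=[N:6]\c1ccc(C#N)cc1>>C[C:2](=O)[N:6](c1ccc(C#N)cc1)/[CH:5]=[CH:7]\[CH:9]=[O:1]`? On the left, O1 carries an acetyl group, whose carbonyl carbon C2 bears a methyl group and a doubly bonded oxygen. N6 carries a benzene ring, and that ring has a cyano group para to N6.

As drawn, from left to right, this step is a 1,5-shift of an acyl group from oxygen to nitrogen.

What is the molecule on the left? It is an ester and an imine in one chain. O1 is the singly bonded oxygen of the ester, with two neighbours, C2 and C9. Three carbons, C9, C7 and C5, each with one hydrogen, lead from O1 to N6. Counting along the chain from O1, N6 is the fifth atom. C9 and C7 are joined by a double bond, C7 and C5 by a single bond. C5 and N6 are joined by a double bond, and N6 is an imine nitrogen with two neighbours.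

What is the molecule on the right? It is an amide and an aldehyde in one chain. N6 is the amide nitrogen, with three carbon neighbours: C2, C5 and the ring carbon. C9 is the aldehyde carbon and keeps its one hydrogen. O1 is the aldehyde oxygen, and C9 is its one neighbour.

Which bonds differ between the two sides? N6-C2 is the new bond, and O1-C2 is gone. C9-O1 rises to a double bond, and so does C5-C7. N6-C5 drops to a single bond, and so does C7-C9.

Only the level of the energy changes: the geometries are those of B3LYP-D3(BJ)/def2-SVP; each reaction energy is taken between the reactant and the product, each at its lowest located minimum; electronic energies in the gas phase are used throughout. From B3LYP-D3(BJ)/def2-SVP to B3LYP-D3(BJ)/def2-TZVP this step's reaction energy goes from -2.4 kcal/mol to -1.2 kcal/mol, a shift of +1.2 kcal/mol. In this class, with 156 steps counted, shifts run from +0.6 kcal/mol to +2.4 kcal/mol in eight cases of ten, with a median of +1.5 kcal/mol; this step is among those counted and lies inside that span. For a further step of this class, its reaction energy at B3LYP-D3(BJ)/def2-SVP plus 1.5 kcal/mol stands for the one at B3LYP-D3(BJ)/def2-TZVP, usually to within 0.9 kcal/mol, as far as that span reaches from the median; such a margin covers the move from one level to the other and says nothing of the error left at the second. For this step the rule yields -2.4 kcal/mol plus 1.5 kcal/mol, that is -0.9 kcal/mol; the value computed at B3LYP-D3(BJ)/def2-TZVP is -1.2 kcal/mol; 0.3 kcal/mol apart, inside the margin.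

How often such an estimate holds was counted on some computed cases of the class; for further cases it may hold less often.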